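Question: for the step `[H]/[O+]=[C-:4]/[C:8](=[C:9]=C)[N:6](C)C>>C=[C:9]([C:8]#[C:4]O)[N:6](C)C`, how high is the barrier, how long are the two changing bonds to nitrogen at the transition state, and where on the path does that transition state lie?

The forecaster could see the two drawn structures, the list of bonds that change, and the method and medium to be used. It could see no energy, no length and no bond order from the calculation.

What the drawings show is this. In the reactant `[H]/[O+]=[C-:4]/[C:8](=[C:9]=C)[N:6](C)C` the carbon C4 carries a formal negative charge next to a formally positive oxygen that bears a hydrogen. C4 is joined to C8. C8 bears the dimethylamino group through N6 and is doubly bonded to C9, which in turn is doubly bonded to a terminal methylene carbon. In the product `C=[C:9]([C:8]#[C:4]O)[N:6](C)C` the dimethylamino group stands on C9. N6-C9 forms and N6-C8 breaks. C4 and C8 are drawn with a triple bond, C9-C8 drops to a single bond, as does the bond from C4 to oxygen, and C9 keeps its double bond to the methylene carbon. N6, C8 and C9 are the three atoms of the ring at the transition state.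

The forecaster reasoned that the nitrogen lone pair would let the amino group migrate with its electrons through a bridged arrangement. It thought that the carbene-like centre C4 would provide the pull as the new multiple bond to C8 develops. The forecaster judged the product to be the more stable side by a wide margin, and it expected the barrier to lie below what an alkyl shift would cost. It reasoned that the methyl groups on nitrogen would make the shift easier, while the hydroxy group was thought to steady the reactant and keep the barrier from vanishing. From the energy release the forecaster inferred an early transition state. In such a transition state the bond to C8 should be stretched somewhat, and the bond to C9 should still be long.

Now the calculation, geometry to begin with. The saddle point shows N6-C9 at 1.89 Å and N6-C8 at 1.46 Å at the transition state. For reference, the calculation gives N6-C8 measuring 1.44 Å at the reactant end of the path and N6-C9 measuring 1.44 Å at the product end of the path.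

How far have the two bonds changed? On the meaning of the terms, bond orders are Wiberg bond orders in the IAO basis and charges are IAO charges, at B3LYP-D3(BJ)/def2-SVP. By that count, N6-C9 has made 46% of its change in bond order at the transition state, and N6-C8 has made 10% of its change in bond order. As an average, the two forming and breaking bonds have made 28% of their change in bond order on average. As for the course of the path, the path runs in two stages through a single transition state, with no minimum between them.

Then the energies. As a convention, energies are given in electronic energy at ωB97M-V/def2-TZVP//B3LYP-D3(BJ)/def2-SVP in the gas phase, unless something else is named, and a barrier is counted from the minimum at the reactant end of the path. The calculation gives a 30.0 kcal/mol barrier in electronic energy above the minimum at the reactant end of the path at ωB97M-V/def2-TZVP//B3LYP-D3(BJ)/def2-SVP in the gas phase. For the step as a whole it gives a reaction energy of -30.2 kcal/mol in electronic energy between the minima at the two ends of the path at ωB97M-V/def2-TZVP//B3LYP-D3(BJ)/def2-SVP in the gas phase.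

The verdicts, item by item. On the position of the transition state: the blind forecast that the transition state would be early holds: the transition state is early. On the forming bond: the blind forecast of 2.05 Å for N6-C9 at the transition state came out 0.16 Å too long. On the breaking bond: the forecast of 1.78 Å for N6-C8 came out 0.32 Å too long. On the barrier: the blind forecast of 18.0 kcal/mol for the barrier in electronic energy above the minimum at the reactant end of the path at ωB97M-V/def2-TZVP//B3LYP-D3(BJ)/def2-SVP in the gas phase came out 12.0 kcal/mol too low.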